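Question: for the reaction `[H]/[N:9]=[CH:7]/C.C=[C:8](N)[C:4]1([NH2:3])C=C1>>C=[C:8](N)[CH:7](C)[NH2:9].c1c[c:4]1=[NH:3]`, how high is the barrier, how long are the two breaking bonds at the saddle point, and where between the two sides does the saddle point stand?

The forecaster could see the drawn structures, the bonds that change, and the method; it could see no number of the calculation. The reactants are the imine `[H]/[N:9]=[CH:7]/C` and the cyclopropene `C=[C:8](N)[C:4]1([NH2:3])C=C1`. In the cyclopropene, C4 is a ring carbon that carries the amino nitrogen N3, with H3 on it, and the vinyl carbon C8. The products are `C=[C:8](N)[CH:7](C)[NH2:9]` and `c1c[c:4]1=[NH:3]`. Between the two sides C7-C8 forms and N9-H3 forms, while C4-C8 breaks and N3-H3 breaks. In the drawn structures C4-N3 rises to a double bond and C7-N9 drops to a single bond. The reacting atoms N3, H3, N9, C7, C8 and C4 form a ring of six atoms at the transition state.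

The forecaster reasoned that C8 moves as a vinyl group held by a sigma bond, not as the end of an allyl system. It reasoned that the transfer could therefore draw on no alkene pi bond. To the forecaster this amounted to handing an anion-like vinyl fragment from one carbon to another while a proton changes from one nitrogen to the other, and it expected a demanding step with a high barrier. The forecaster thought that some features would help: the three-membered ring should support positive charge on C4 as the vinyl group leaves, and the imine nitrogen should serve as a reasonable base. The forecaster assumed that attraction between the two reactants would take something off the barrier. For the geometry, the forecaster expected the breaking carbon-carbon bond to be substantially stretched. The forecaster argued that N3 would become acidic only once C4 had taken on cationic character, so that H3 should still sit nearer to N3. With one bond thought to be stretched and the proton thought to be partly moved, the forecaster judged the position of the transition state to be central.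

The RGD1 data set gives the saddle point and the energies: electronic energies at B3LYP-D3/TZVP in the gas phase, each side as the set optimised it, each molecule on its own. Ours, on the set's geometries, are the bond orders (Wiberg, IAO basis) and the IAO charges, at B3LYP-D3(BJ)/def2-SVP. The set assigned the saddle point to this reaction with a trained classifier, and it reports no path followed from it at a DFT level.

The geometry comes first, beginning with the bond between the ring carbon and the vinyl carbon. The optimised saddle point has C4-C8 at 2.02 Å at the transition state. The forecast of 2.10 Å for C4-C8 was 0.08 Å too long, which counts as a hit. Its new counterpart stands as C7-C8 at 2.19 Å. For the hydrogen, the same structure shows N3-H3 at 1.56 Å and N9-H3 at 1.10 Å. On the bond from N3 to the hydrogen, the forecast of 1.15 Å for N3-H3 was 0.41 Å too short.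

The bond orders say how far each bond has changed. For the two bonds to hydrogen, N3-H3 stands at 73% of its change in bond order, and N9-H3 stands at 71% of its change in bond order. For the two carbon-carbon bonds, C4-C8 stands at 52% of its change in bond order, and C7-C8 stands at 37% of its change in bond order. Between the two breaking bonds, N3-H3 is further along than C4-C8 at the transition state. Over all of them, the four forming and breaking bonds have made 58% of their change in bond order on average at the transition state, with a synchronicity of 0.84 at the transition state. As to the place of the saddle point between the two sides, the blind forecast that the transition state would be central holds: the saddle point is central.

The energies remain. The calculation gives a reaction energy that comes to -2.6 kcal/mol. The way back has a reverse barrier of 62.6 kcal/mol above the separate products. In the forward direction the data set has a barrier above the separate reactants that comes to 60.0 kcal/mol. The blind forecast of 50.0 kcal/mol for the barrier was 10.0 kcal/mol too low. A second calculation, at the more reliable ωB97M-V/def2-TZVP//B3LYP-D3(BJ)/def2-SVP and with each molecule at its lowest located minimum, gives this step a forward barrier of 71.2 kcal/mol.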